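The forecaster thought at once of a three-membered ring that opens while a nitrogen group shifts from one ring carbon to the next. I want to check that reading against the drawing myself, so I take the reactant, `C=[C:1]1[NH:4][C:6]1(C)[NH:5]O`, and go atom by atom.

C1, N4 and C6 make the small ring. C1 carries the methylene group outside the ring. C6 carries a methyl group and N5, and N5 carries the hydroxyl group. Now the product, `[H]/[N:4]=[C:6](/C)[C:1](=C)[NH:5]O`. The ring is gone. I list the changes. C1-N4 breaks. N5-C6 breaks. N5-C1 forms. C6-N4 rises to a double bond. Four reacting atoms, C1, N4, C6 and N5, make up a four-membered ring at the transition state. Good. That much is plain from the drawing.

Now the forecaster's reasoning toward numbers. The forecaster reasoned that opening the small ring and gaining an imine next to a carbon-carbon double bond should push the step forward. It reasoned that a nitrogen bearing a hydroxyl group would be a poor migrating group. The forecaster pictured N5 bridging C6 and C1 at the transition state, and it thought such a bridge should be costly. It expected the methyl group on C6 and the lone pair on N4 to soften that cost. From these opposing points the forecaster concluded on a barrier it would call high for a single step.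

On geometry, the forecaster expected C1-N4 to be stretched beyond a normal single bond. It expected N5-C1 to be partly made, and that its length would come out a little under that of C1-N4. The forecaster judged breaking and forming to be about equally advanced, so it expected a central transition state.

I turn to the calculation, geometry before energy. The saddle point shows lengths of 1.57 Å for N5-C6 and 2.33 Å for C1-N4 and 2.08 Å for N5-C1 at the transition state. I set the two stretched distances side by side: C1-N4 at the transition state, 2.33 Å, is longer than N5-C1, 2.08 Å. For bond orders I need a convention: the charges are IAO charges and the bond orders are of Wiberg's kind, in the IAO basis, at B3LYP-D3(BJ)/def2-SVP on the data set's geometries. With that in hand, the calculation gives a bond order of 0.29 for C1-N4 at the transition state and a bond order of 0.37 for N5-C1. The bond that N5 gives up shows a bond order of 0.74 for N5-C6, and the imine bond shows a bond order of 1.19 for C6-N4. On how far each has come: C1-N4 has made 76% of its change in bond order, and N5-C1 has made 32% of its change in bond order. For the third bond, N5-C6 has made 28% of its change in bond order. On the ring bond and the new bond: at the transition state, C1-N4 is further along than N5-C1. For this pair, breaking runs ahead of forming, against the forecaster's guess that they would be about equally advanced. On the two bonds of N5: N5-C1 and N5-C6 are about equally far along at the transition state. As an average, the three forming and breaking bonds have made 45% of their change in bond order on average at the transition state.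

Now I need energies, and a convention for them: energies are given in electronic energy at B3LYP-D3/TZVP in the gas phase, unless something else is named, and a barrier is counted from the reactant as the data set optimised it on its own. The RGD1 data set reports no path followed from this saddle point at a DFT level; it assigned the saddle point to this reaction with a trained classifier; the energies, at B3LYP-D3/TZVP, are the set's own, and the bond orders and charges are ours, at B3LYP-D3(BJ)/def2-SVP on the set's geometries. The data set lists this step in the opposite direction: the side told here as the reactant is the one that it lists as the product, and the barrier told here is counted from the data set's own energies of the saddle point and of that side.

How high is the climb? The calculation gives a barrier of 69.9 kcal/mol in electronic energy at B3LYP-D3/TZVP in the gas phase (above the reactant as the data set optimised it on its own). For the balance of the two sides it gives a -29.6 kcal/mol reaction energy in electronic energy at B3LYP-D3/TZVP in the gas phase (between the molecules of the two sides, each as the data set optimised it on its own). For the way back it gives a 99.5 kcal/mol reverse barrier in electronic energy at B3LYP-D3/TZVP in the gas phase (above the product as the data set optimised it on its own).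

I go through the verdicts one by one. On the barrier: the blind forecast of 40.0 kcal/mol for the barrier in electronic energy at B3LYP-D3/TZVP in the gas phase (above the reactant as the data set optimised it on its own) lies 29.9 kcal/mol under the calculated value. On the ring bond: the blind forecast of 2.05 Å for C1-N4 at the transition state is 0.28 Å shorter than the calculated value. On the new bond: the forecast of 1.95 Å for N5-C1 is 0.13 Å shorter than the calculated value and counts as a hit. On the position of the saddle point: the blind forecast that the transition state would be central holds: the saddle point is central.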